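How high is the barrier of this step, and what does that number depend on?

The structures are drawn as `CO[c:8]1o[cH:6][cH:5][cH:9]1.CN(C)C(=O)C[CH:1]=[O:4]>>CO[C@:8]12O[C@H:6]([CH:5]=[CH:9]1)[O:4][C@H:1]2CC(=O)N(C)C`. The methoxy group sits on C8, a ring carbon bonded to the ring oxygen, and C6 on the other side of that oxygen bears hydrogen. C9 and C5 complete the ring. The aldehyde carbon C1 carries hydrogen and a methylene bearing the dimethylamide group, and O4 is its double-bonded oxygen. Two bonds must form, C8-C1 and C6-O4. C1-O4 drops to a single bond, C9-C5 rises to a double bond, and C8-C9 and C5-C6 drop to single bonds. The reacting atoms form a ring of six atoms at the transition state, which is exo. As drawn, from left to right, this step is a hetero-Diels-Alder reaction of a diene with a heterodienophile.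

The forecaster reasoned that the methoxy group would feed electron density into the ring. That donation should lower the barrier. The forecaster judged the aldehyde a simple electrophile because the amide could not conjugate with the carbonyl. The forecaster reasoned that breaking the ring's pi system and the carbonyl pi bond would cost energy, and it expected the two new sigma bonds to return more. The reaction should release energy on balance.

Now the number itself: here the level is ωB97M-V/def2-TZVP//B3LYP-D3(BJ)/def2-SVP in the gas phase, energies are told in electronic energy and a barrier is measured from the separated molecules, save where something else is named. The calculation gives a 23.0 kcal/mol barrier in electronic energy above the separated molecules at ωB97M-V/def2-TZVP//B3LYP-D3(BJ)/def2-SVP in the gas phase. The blind forecast of 24.0 kcal/mol for the barrier in electronic energy above the separated molecules at ωB97M-V/def2-TZVP//B3LYP-D3(BJ)/def2-SVP in the gas phase turned out 1.0 kcal/mol too high, which counts as a hit.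

A second starting point is the complex that the two molecules form at the reactant end of the path. Counting that way yields a 32.8 kcal/mol barrier in electronic energy above the complex of the two partners at ωB97M-V/def2-TZVP//B3LYP-D3(BJ)/def2-SVP in the gas phase. Counted from the complex of the two partners the barrier in electronic energy at B3LYP-D3(BJ)/def2-SVP in the gas phase is 12.2 kcal/mol higher than counted from the separated molecules. One caution: in a basis of this size each partner borrows the other's basis functions once the two are close, which lowers the complex and the transition state by a few kcal/mol against the separated molecules (basis-set superposition).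

The next question is the level of theory. Keeping the structures of the saddle point and of the minima on both sides as B3LYP-D3(BJ)/def2-SVP gave them, the barrier in electronic energy above the separated molecules in the gas phase is 20.9 kcal/mol at B3LYP-D3(BJ)/def2-SVP, 20.1 kcal/mol at B3LYP-D3(BJ)/6-31G(d), 22.4 kcal/mol at M06-2X/6-311+G(d,p), 27.1 kcal/mol at ωB97X-D/def2-TZVP and 23.0 kcal/mol at ωB97M-V/def2-TZVP. Within one functional, in electronic energy in the gas phase, the change from B3LYP-D3(BJ)/def2-SVP to B3LYP-D3(BJ)/6-31G(d)//B3LYP-D3(BJ)/def2-SVP moves the barrier, counted from the separated molecules, by 0.8 kcal/mol: the two values count as about the same. Across functionals, in electronic energy in the gas phase, the change from B3LYP-D3(BJ)/def2-SVP to M06-2X/6-311+G(d,p)//B3LYP-D3(BJ)/def2-SVP raises the barrier, counted from the separated molecules, by 1.5 kcal/mol. Likewise, in electronic energy in the gas phase, the change from B3LYP-D3(BJ)/def2-SVP to ωB97X-D/def2-TZVP//B3LYP-D3(BJ)/def2-SVP raises the barrier, counted from the separated molecules, by 6.2 kcal/mol.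

Last comes the medium, again judged on the same saddle point. At B3LYP-D3(BJ)/def2-SVP, in electronic energy, a conductor-like polarizable continuum model of toluene in place of the gas phase moves the barrier, counted from the separated molecules, by 0.6 kcal/mol: the two values count as about the same. A further continuum setting follows: at B3LYP-D3(BJ)/def2-SVP, in electronic energy, the SMD (solvation model based on density) continuum model of toluene in place of the gas phase raises the barrier, counted from the separated molecules, by 1.1 kcal/mol. The remaining one is this: at B3LYP-D3(BJ)/def2-SVP, in electronic energy, the SMD (solvation model based on density) continuum model of acetonitrile in place of the gas phase raises the barrier, counted from the separated molecules, by 1.2 kcal/mol.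

What remains is where the step leads. The step has a reaction energy that comes to -3.4 kcal/mol in electronic energy between the separate, relaxed molecules of the two sides at ωB97M-V/def2-TZVP//B3LYP-D3(BJ)/def2-SVP in the gas phase. The blind forecast of -7.0 kcal/mol for the reaction energy in electronic energy between the separate, relaxed molecules of the two sides at ωB97M-V/def2-TZVP//B3LYP-D3(BJ)/def2-SVP in the gas phase turned out 3.6 kcal/mol too low. It also has a reaction energy that comes to 8.7 kcal/mol in electronic energy between the minima at the two ends of the path at ωB97M-V/def2-TZVP//B3LYP-D3(BJ)/def2-SVP in the gas phase. It also shows a reaction energy that comes to 15.1 kcal/mol in electronic energy between the minima at the two ends of the path at B3LYP-D3(BJ)/def2-SVP in the gas phase.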